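`O=C[C:7]([CH:6]=[CH2:2])=[CH2:1].c1ccc([CH:3]=[S:9])cc1`

What does swapping the group on C7 from formyl to methoxy do to the barrier and to the transition state of this ring closure?

Two reactions, one change. The formyl member: `O=C[C:7]([CH:6]=[CH2:2])=[CH2:1].c1ccc([CH:3]=[S:9])cc1>>O=C[C:7]1=[CH:6][CH2:2][C@H:3](c2ccccc2)[S:9][CH2:1]1`. The methoxy member: `CO[C:7]([CH:6]=[CH2:2])=[CH2:1].c1ccc([CH:3]=[S:9])cc1>>CO[C:7]1=[CH:6][CH2:2][C@@H:3](c2ccccc2)[S:9][CH2:1]1`. The partner is identical in both: a phenyl group on C3, and S9 double-bonded to C3. Reading the drawings, C1 and C2 are the two ends of the diene, and C3 and S9 are the two ends of the partner's double bond. Two bonds form, C2-C3 and C1-S9. The product ring has six atoms: C7, C6, C2, C3, S9 and C1. C6-C7 rises to a double bond. C2-C6 and C7-C1 drop to single bonds, and C3-S9 drops to a single bond.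

Now the position of the change. The group sits on C7, and C7 gains no new bond partner in the drawing. C7 is joined directly to C1, an atom that does gain one. C6 stands between C7 and C2.

Open points for these notes: how high is the barrier in each member? How long is each new bond at the transition state, and which of the two has come further? What charge sits on the atoms of the bond next to the group? Where does each step end?

Here the level is ωB97M-V/def2-TZVP//B3LYP-D3(BJ)/def2-SVP in the gas phase, energies are told in electronic energy and a barrier is measured from the separated molecules, save where something else is named. For the barrier itself, from the formyl member to the methoxy member the barrier in electronic energy above the separated molecules at ωB97M-V/def2-TZVP//B3LYP-D3(BJ)/def2-SVP in the gas phase goes up by 4.5 kcal/mol, from 7.2 kcal/mol to 11.7 kcal/mol. A second set of barriers comes with the geometries, and there the barrier in electronic energy above the separated molecules at B3LYP-D3(BJ)/def2-SVP in the gas phase for the methoxy member, 5.8 kcal/mol, is higher than that for the formyl member, 0.6 kcal/mol.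

Now the two transition states. Charges are IAO charges and bond orders are Wiberg bond orders in the IAO basis, at B3LYP-D3(BJ)/def2-SVP. C7 neighbours C1, and the bond to look at now is C1-S9. C1-S9 at the transition state of the methoxy member, 2.25 Å, is longer than that bond at the transition state of the formyl member, 2.14 Å. Then the other new bond, on the far side of the ring. C2-C3 at the transition state of the methoxy member, 2.40 Å, is shorter than that bond at the transition state of the formyl member, 2.65 Å.

Within each member, which bond has come further? At the transition state of the formyl member, C2-C3 is less advanced than C1-S9, and C1-S9 is further along than C2-C3 at the transition state of the methoxy member. As for the place on the path, the transition state of the formyl member is early, while the transition state of the methoxy member is central.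

Back to C1-S9, one atom at a time. At the carbon end, the charge on C1 at the transition state of the formyl member, -0.25 e, is more positive than that at the transition state of the methoxy member, -0.32 e. At the sulfur end, the charge on S9 at the transition state of the methoxy member, 0.02 e, is more negative than that at the transition state of the formyl member, 0.12 e.

Where does each step end? The reaction energy in electronic energy between the separate, relaxed molecules of the two sides at ωB97M-V/def2-TZVP//B3LYP-D3(BJ)/def2-SVP in the gas phase for the formyl member, -44.3 kcal/mol, is lower than that for the methoxy member, -39.3 kcal/mol.

Does the barrier go along with the C1-S9 distance at the transition state?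

In this pair the lower barrier in electronic energy above the separated molecules at ωB97M-V/def2-TZVP//B3LYP-D3(BJ)/def2-SVP in the gas phase goes with the shorter C1-S9 distance at the transition state.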